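The nitrile oxide `CC(C)[C:2]#[N+:1][O-:9]` has an isopropyl group on C2, the carbon end of its chain of three atoms, C2, N1 and O9. Next to C2 stands N1, and N1 carries O9, the oxygen end. The other molecule, the alkene `C/[CH:5]=[CH:4]/[N+](=O)[O-]`, has two distinct ends: C4 bears the nitro group and C5 bears a methyl group, and each of these carbons keeps one hydrogen. Both ends of the nitrile oxide can bond to the alkene, and a ring of five atoms closes through C2, N1, O9 and the two alkene carbons.

Which alkene carbon goes to which end? Two bonds form on either path, and what differs is which atoms pair up. On the nitro-bearing carbon at oxygen path, C2-C5 and O9-C4 form, and the product is `CC(C)[C:2]1=[N:1][O:9][C@H:4]([N+](=O)[O-])[C@H:5]1C`, with the nitro group on the ring carbon joined to O9. On the nitro-bearing carbon at carbon path, C2-C4 and O9-C5 form, and the product is `CC(C)[C:2]1=[N:1][O:9][C@H:5](C)[C@H:4]1[N+](=O)[O-]`, with the nitro group on the ring carbon joined to C2.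

What would one expect from these structures alone? The forecaster reasoned that the nitro group would polarize the alkene. It reasoned that C5 would carry the largest share of the low-lying empty orbital of the alkene. The forecaster thought that O9 would be the nucleophilic end of the nitrile oxide and that C2 would be the electrophilic end. It judged that the filled orbital of the nitrile oxide and the empty orbital of the alkene would give the dominant interaction. The forecaster argued that the best match would pair O9 with C5 and C2 with C4. The forecaster expected that the nitro-bearing carbon at carbon path would have the lower barrier. It also guessed a size for the gap between the two barriers.

Energies are given in electronic energy at ωB97M-V/def2-TZVP//B3LYP-D3(BJ)/def2-SVP in the gas phase, unless something else is named, and a barrier is counted from the separated molecules. Concerning the two barriers, the blind forecast that the nitro-bearing carbon at carbon path would have the lower barrier holds: the barrier in electronic energy above the separated molecules at ωB97M-V/def2-TZVP//B3LYP-D3(BJ)/def2-SVP in the gas phase on the nitro-bearing carbon at oxygen path, 12.4 kcal/mol, is higher than that on the nitro-bearing carbon at carbon path, 8.7 kcal/mol. The blind forecast of 2.5 kcal/mol for the gap by which the nitro-bearing carbon at carbon path would lie below the other, both barriers taken in electronic energy above the separated molecules at ωB97M-V/def2-TZVP//B3LYP-D3(BJ)/def2-SVP in the gas phase, came out 1.2 kcal/mol too small, which counts as a hit.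

What do the two transition states look like? Charges are IAO charges and bond orders are Wiberg bond orders in the IAO basis, at B3LYP-D3(BJ)/def2-SVP. How far have the new bonds come on the nitro-bearing carbon at oxygen path? C2-C5 has covered 36% of the way to its product bond order at the transition state of the nitro-bearing carbon at oxygen path, and O9-C4 has covered 21% of the way to its product bond order. At the transition state of the nitro-bearing carbon at oxygen path, O9-C4 is less advanced than C2-C5.

On the nitro-bearing carbon at carbon path the same question goes to C2-C4 and O9-C5. C2-C4 has covered 29% of the way to its product bond order at the transition state of the nitro-bearing carbon at carbon path, and O9-C5 has covered 32% of the way to its product bond order. At the transition state of the nitro-bearing carbon at carbon path, O9-C5 and C2-C4 are about equally far along.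

Where along the reaction do the two saddle points sit? The transition state is early in both paths.

Now the two paths side by side. The nitro-bearing carbon at carbon path is favoured over the nitro-bearing carbon at oxygen path, of the paths computed. In the calculation, the barrier in electronic energy above the separated molecules at ωB97M-V/def2-TZVP//B3LYP-D3(BJ)/def2-SVP in the gas phase of the nitro-bearing carbon at carbon path lies 3.7 kcal/mol below that of the nitro-bearing carbon at oxygen path.

Which charges do the atoms carry at these saddle points? At the carbon end of the nitrile oxide, the charge on C2 at the transition state of the nitro-bearing carbon at oxygen path, 0.05 e, and that at the transition state of the nitro-bearing carbon at carbon path, 0.06 e, are about the same. The optimised structure of the one path has O9 with a charge of -0.29 e at the transition state of the nitro-bearing carbon at oxygen path, beside it C4 with a charge of -0.09 e and C5 with a charge of -0.12 e. The other path has O9 with a charge of -0.31 e at the transition state of the nitro-bearing carbon at carbon path, beside it C4 with a charge of -0.15 e and C5 with a charge of -0.04 e.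

What remains are the ring products. For these, the reaction energy in electronic energy between the separate, relaxed molecules of the two sides at ωB97M-V/def2-TZVP//B3LYP-D3(BJ)/def2-SVP in the gas phase on the nitro-bearing carbon at oxygen path, -49.0 kcal/mol, is lower than that on the nitro-bearing carbon at carbon path, -47.9 kcal/mol.

A second pair of barriers stands beside the first: the barrier in electronic energy above the separated molecules at B3LYP-D3(BJ)/def2-SVP in the gas phase on the nitro-bearing carbon at carbon path, 3.9 kcal/mol, is lower than that on the nitro-bearing carbon at oxygen path, 7.2 kcal/mol.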